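A: `[Pd+:6]<-1([C@@H:4]([CH2:1]c2c(/C=C3/C(NC(=O)S3)=O)c(ccc2)Cl)C(OC)=O)<-[P:3](C)(C)c2ccccc2[P:2]1(C)C>>[PdH+:6]<-1<-2(<-[P:3](C)(C)c3ccccc3[P:2]2(C)C)<-[CH:4](C(OC)=O)=[CH:1]1c1cccc(c1/C=C1/C(=O)NC(S1)=O)Cl` Start at the thiazolidinedione ring, with its sulfur, its nitrogen bearing a hydrogen, and its two carbonyl groups. Its outer double bond runs to a benzene ring, which also carries a chlorine on the carbon to one side of that link. The ring carbon on the other side holds C1, which bears H1 and a second hydrogen. C1 leads to C4, which bears a methyl ester and one hydrogen and ends on Pd6.

B: The drawing shows a beta-hydride elimination at cationic palladium.

A: What else sits on the metal?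

B: At the start Pd6 holds bis(dimethylphosphino)benzene.

A: Where do our figures come from?

B: Energies and structures were taken from OrbMol v2, which is a neural network potential.

A: How do I read the links to the metal in this drawing?

B: Arrows in the drawing mark atoms through which ligands lend electrons to the metal, and arrows from neighbouring carbons stand together for one side-on hold.

A: Which atoms move?

B: In the drawing Pd6-H1 forms while C1-H1 breaks; C1 joins Pd6 as part of the bound alkene.

A: Does anything hold H1 before it leaves C1?

B: At the start H1 and C1 are held by Pd6 in an agostic contact, which the drawing omits.

A: What stands opposite what on the metal?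

B: At the start C4 stands across Pd6 from P2, at the end the former H1 from P3, and no rearranged form was calculated.

A: How do the two groups on the alkene lie once it has formed?

B: At the end the two groups on the bound alkene stand on opposite sides of the double bond.

A: What is the charge, and does anything balance it?

B: The whole holds one positive charge overall, and no counterion was included.

A: Now the three points. How far does H1 travel from C1, and where does it settle on Pd6?

B: C1-H1 passes from 1.19 Å in the first minimum to 1.74 Å in the transition structure. Pd6-H1 passes from 1.59 Å in the transition structure to 1.57 Å in the second minimum.

A: And the two carbons, C1 and C4, as they face the metal?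

B: Pd6-C1 passes from 2.35 Å in the first minimum to 2.28 Å at the transition state. Pd6-C4 is 2.04 Å in the first minimum, 2.14 Å at the saddle and 2.24 Å in the second minimum.

A: Does the bond between those carbons follow along the path?

B: C4-C1 is 1.41 Å at the saddle, against 1.49 Å in the first minimum and 1.37 Å in the second minimum.

A: What do the two phosphorus atoms do meanwhile?

B: Pd6-P3 moves from 2.25 Å through 2.33 Å at the transition state to 2.37 Å. At the saddle point Pd6-P2 reads 2.28 Å; it is 2.34 Å in the first minimum and 2.24 Å in the second minimum. At the transition state the angle C4-Pd6-P3 comes to 96°; it is 96° in the first minimum and 90° in the second minimum.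

A: On to the energies. How were they refined?

B: OrbMol v2 approximates ωB97M-V/def2-TZVPD; a small network trained at this level on like steps corrected its electronic energies.

A: Is any term left out of them?

B: Zero-point energy is not part of the electronic energies, and a hydrogen moves in this step.

A: Then what is the scale, and what does the climb cost?

B: The zero is the starting minimum, in gas-phase electronic energy. The step meets a barrier that comes to 5.5 kcal/mol. The path started from a single initial conformer.

A: Where does it finish?

B: The step ends 3.7 kcal/mol above its start.

A: How much weight can these two figures carry?

B: In one direction, forward or back, the barrier lies near the method's error.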